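In `C/[C:4](C1OCCO1)=[S+:6]\[O-:1].FC(F)(F)[CH:2]=[CH2:5]>>C[C@@:4]1(C2OCCO2)[S:6][O:1][CH2:5][C@@H:2]1C(F)(F)F` you have two bonds to make, C4-C2 and O1-C5. No bond breaks outright, but C4-S6 drops to a single bond, and C2-C5 drops to a single bond as well. As drawn, from left to right, this step is a 1,3-dipolar cycloaddition of a sulfine (a thiocarbonyl oxide) to an alkene. Partner A is `C/[C:4](=[S+:6]\[O-:1])C1OCCO1`, which bears O1, C4 and S6, and partner B is `[CH2:5]=[CH:2]C(F)(F)F`, which bears C2 and C5.

What sits on the reacting atoms? C4 carries a methyl group and a dioxolane ring, S6 has a formal plus charge and O1 a formal minus charge. On the other side, C2 carries the trifluoromethyl group and C5 is a methylene end. The product ring has five atoms: C4, S6, O1, C5 and C2.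

Now, does the path stop at an intermediate between its two ends? The path runs in one stage. So what do you see at the saddle point? It has C4-C2 at 2.30 Å and O1-C5 at 2.02 Å at the transition state. For scale, the finished ring has C4-C2 at 1.55 Å at the product end of the path and O1-C5 at 1.41 Å.

How far is that in terms of bonding? Bond orders are Wiberg bond orders in the IAO basis and charges are IAO charges, at B3LYP-D3(BJ)/def2-SVP. The saddle point has C4-C2 with a bond order of 0.35 at the transition state and O1-C5 with a bond order of 0.41. And the old bonds? There you find C4-S6 with a bond order of 1.29, C2-C5 with a bond order of 1.47 and S6-O1 with a bond order of 1.12. Which new bond has come further? O1-C5 and C4-C2 are about equally far along at the transition state, and on average the two forming bonds stand at 39% of their change in bond order at the transition state. Where does that place the saddle point between the two ends? This is an early transition state.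

How high is the climb? Unless something else is named, an energy here is a free energy (low modes after Grimme, 1 M) at ωB97M-V/def2-TZVP on geometries from B3LYP-D3(BJ)/def2-SVP in the gas phase, and a barrier is counted from the complex of the two partners. The calculation gives a barrier of 30.6 kcal/mol in free energy (low modes after Grimme, 1 M) above the complex of the two partners at ωB97M-V/def2-TZVP//B3LYP-D3(BJ)/def2-SVP in the gas phase.

What does it cost to bend each partner into shape? The electronic distortion energy of partner A at B3LYP-D3(BJ)/def2-SVP in the gas phase, 17.4 kcal/mol, is larger than that of partner B, 11.0 kcal/mol. And the interaction between the two bent partners? The 17.4 kcal/mol of electronic energy to distort partner A, the 11.0 kcal/mol of electronic energy to distort partner B and the electronic interaction energy of -17.6 kcal/mol between them add up to the barrier of 10.8 kcal/mol in electronic energy above the separated molecules at B3LYP-D3(BJ)/def2-SVP in the gas phase.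

Which pair of frontier orbitals lies closer in energy? The gap from the HOMO of partner A to the LUMO of partner B at B3LYP-D3(BJ)/def2-SVP, 5.7 eV, is smaller than the gap from the HOMO of partner B to the LUMO of partner A at B3LYP-D3(BJ)/def2-SVP, 6.4 eV.

And where does the step end? The ring stands at the end of the path with a reaction energy of -22.0 kcal/mol in free energy (low modes after Grimme, 1 M) between the minima at the two ends of the path at ωB97M-V/def2-TZVP//B3LYP-D3(BJ)/def2-SVP in the gas phase.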